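`C[Si](C)(C)C[C:4]1=[CH:2][C@H:9](C)[O:6]1>>C[Si](C)(C)C[C:4](/[CH:2]=[CH:9]/C)=[O:6]`

`CC(C)(C)O[C:4]1=[CH:2][C@H:9](C)[O:6]1>>CC(C)(C)O[C:4](/[CH:2]=[CH:9]/C)=[O:6]`

Read from left to right, both reactions drawn here are of one class: each is a four-electron ring opening of a 2H-oxete.

One swap separates the two drawings: the group on C4. The (trimethylsilyl)methyl member has a methylene carbon there, with a trimethylsilyl group on that carbon. The tert-butoxy member has an oxygen there, with a tert-butyl group on that oxygen. The rest of the starting material is the same in both. Each is a four-membered ring of one oxygen and three carbons, with one carbon-carbon double bond in the ring. Going round the ring, the atoms run O6, C4, C2, C9, and the double bond is C4-C2. C9 carries a methyl group and a hydrogen and is the stereocentre; C2 carries one hydrogen.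

Both reactions break one bond, O6-C9, which opens the ring. No bond forms between atoms that were unbonded. The other changes are among neighbours already joined: O6-C4 rises to a double bond, C4-C2 drops to a single bond, and C2-C9 rises to a double bond. The swapped group therefore sits directly on a reacting atom, and that atom is bonded to O6, one end of the broken bond. Both products are open chains with a carbonyl at C4 and a trans double bond between C2 and C9, and C9 is a stereocentre no longer. The (trimethylsilyl)methyl member gives a ketone, the tert-butoxy member a tert-butyl ester.

One set of geometries, from the gas phase, serves both media; two barriers that lie 1.0 kcal/mol or less apart count as too close to call; both members' barriers are counted from the reactant at its lowest located minimum; all barriers here are electronic energies from one level, B3LYP-D3(BJ)/def2-SVP.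

The (trimethylsilyl)methyl member comes to a barrier of 22.3 kcal/mol in the gas phase, the tert-butoxy member to one of 17.7 kcal/mol: the tert-butoxy member has the lower barrier, by 4.6 kcal/mol.

In a conductor-like polarizable continuum model of acetonitrile the calculation gives 20.9 kcal/mol for the (trimethylsilyl)methyl member and 16.2 kcal/mol for the tert-butoxy member; between the two lies a gap of 4.7 kcal/mol, the tert-butoxy member being the lower.

Set against the gas phase, the conductor-like model of acetonitrile moves the (trimethylsilyl)methyl member's barrier by -1.4 kcal/mol and the tert-butoxy member's by -1.5 kcal/mol; the gap between the two, counted as the tert-butoxy member's barrier less the (trimethylsilyl)methyl member's, changes from -4.6 kcal/mol to -4.7 kcal/mol, by 0.1 kcal/mol.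

Across 368 counted pairs of 264 reactions in this class, the sizes of the moves have these medians: 1.8 kcal/mol for a barrier, 0.4 kcal/mol for a gap; for eight of ten gaps the move is 0.9 kcal/mol or less; 296 of the pairs have a gap that is called in the gas phase: in the conductor-like model of acetonitrile the order is kept in 287 of these, turned round in none and too close to call in 9; this pair is one of those counted.

Should a further pair of this class come up, the gap in the gas phase carries over to the conductor-like model of acetonitrile as it is, within 0.9 kcal/mol in eight cases of ten; a single barrier is another matter: its median move, 1.8 kcal/mol, is at least twice the gap's, 0.4 kcal/mol; the 0.9 kcal/mol comes from the spread of the gaps' moves and says nothing of the error of the continuum model.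

With 0.1 kcal/mol, the move of this pair's gap lies within the allowance of 0.9 kcal/mol; and the order stands: the lower barrier is the tert-butoxy member's in the gas phase and in the conductor-like model of acetonitrile.

How often such an estimate holds was counted on some computed cases of the class; for further cases it may hold less often.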